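`O=[C:8]1[CH2:3][CH2:6][N:7]1c1ccc(C(F)(F)F)cc1>>O=[C:8]=[N:7]c1ccc(C(F)(F)F)cc1.[CH2:3]=[CH2:6]`

`CC(=O)c1ccc([N:7]2[CH2:6][CH2:3][C:8]2=O)cc1>>CC(=O)c1ccc([N:7]=[C:8]=O)cc1.[CH2:6]=[CH2:3]`

Each of the two reactions drawn here, read from left to right, is a [2+2] cycloreversion of a beta-lactam to an alkene and an isocyanate.

The single change between the two structures lies on the benzene ring attached to N7: the 4-(trifluoromethyl)phenyl member carries a trifluoromethyl group at the ring position opposite the carbon bonded to N7, and the 4-acetylphenyl member carries an acetyl group there. Everything else in the two drawings is identical. Each reactant is a beta-lactam, a four-membered cyclic amide with an aryl group on its nitrogen. The ring runs from the carbonyl carbon C8 through the methylene C3 and the methylene C6 to the nitrogen N7, which closes back onto C8. In both members, C3-C8 breaks and C6-N7 breaks. No bond forms between atoms that are apart in the reactant. C3-C6 rises to a double bond, and N7-C8 rises to a double bond. N7 is an atom that loses a bond, and the aryl group stands directly on it; the varied group itself stands further off, on that aryl ring and outside the reacting atoms. C8 keeps its oxygen. The products are ethene, from C3 and C6, and an aryl isocyanate, from N7, C8 and the oxygen: 4-(trifluoromethyl)phenyl isocyanate in the one member, 4-acetylphenyl isocyanate in the other. The benzene ring and its substituent pass into the isocyanate unchanged.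

A gap is called only where it is larger than 1.0 kcal/mol; the two barriers have the same kind of zero: the reactant at its lowest located minimum; no structure is optimised anew for the other kind of energy: geometries and harmonic frequencies are those of B3LYP-D3(BJ)/def2-SVP; the level and the medium stay the same throughout: B3LYP-D3(BJ)/def2-SVP, in the gas phase; the free energies are for 298.15 K, each molecule taken as an ideal gas at 1 atm. The barriers in electronic energy are 58.2 kcal/mol for the 4-(trifluoromethyl)phenyl member and 58.5 kcal/mol for the 4-acetylphenyl member, a gap of 0.3 kcal/mol: too close to call. The 4-(trifluoromethyl)phenyl member comes to a barrier of 55.2 kcal/mol in free energy, the 4-acetylphenyl member to one of 53.9 kcal/mol; between the two lies a gap of 1.3 kcal/mol, the 4-acetylphenyl member being the lower. Between electronic energy and free energy the two barriers move by -3.0 kcal/mol (the 4-(trifluoromethyl)phenyl member) and -4.6 kcal/mol (the 4-acetylphenyl member); the 4-acetylphenyl member's barrier less the 4-(trifluoromethyl)phenyl member's makes a gap of +0.3 kcal/mol before the change and of -1.3 kcal/mol after, a move of 1.6 kcal/mol. Taking the counted pairs of the class together, 41 pairs of 32 reactions, by size, the median move is 4.2 kcal/mol for a barrier and 0.6 kcal/mol for a gap, and eight gaps of ten move by 1.0 kcal/mol or less; of the 12 pairs whose gap is called in electronic energy, the order in free energy is the same in 8, the reverse in none and too close to call in 4; the class's count takes in this pair too. If a further pair of this class is in question, the gap in electronic energy carries over to free energy as it is, within 1.0 kcal/mol in eight cases of ten; a single barrier is another matter: its median move, 4.2 kcal/mol, is at least twice the gap's, 0.6 kcal/mol; how true the harmonic treatment is lies outside these numbers. Worked on this pair: a move of 1.6 kcal/mol, beyond the allowance of 1.0 kcal/mol; and an order that cannot be called in electronic energy is called in free energy: the lower barrier is the 4-acetylphenyl member's.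

How often such an estimate holds was counted on some computed cases of the class; for further cases it may hold less often.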